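`C[C:8]#[C:1]C.c1cc(O[BH:9]Oc2ccoc2)co1`

Start with what sits on the reacting atoms. Each of the two alkyne carbons, C8 and C1, carries one methyl group and is otherwise bonded only to the other across the triple bond. The boron atom B9 carries one hydrogen, H9, and two oxygen atoms. Each of those oxygens leads on to a furan ring, a five-membered ring with one ring oxygen, and it is attached at a ring carbon that is not itself bonded to that ring oxygen. So boron bears no carbon at all in the starting borane: its three neighbours are H9 and the two oxygens.

The reaction as drawn is `C[C:8]#[C:1]C.c1cc(O[BH:9]Oc2ccoc2)co1>>C/[C:8](=[CH:1]\C)[B:9](Oc1ccoc1)Oc1ccoc1`.

As drawn, from left to right, this step is a hydroboration of an alkyne by a free monomeric borane, boron and hydrogen adding to one side over four centres.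

Now read across the arrow, atom by atom. The alkyne is `C[C:8]#[C:1]C`, with the triple bond in the middle of the chain and a methyl group at each end. Both of its ends bear the same group, so boron on C8 and boron on C1 give the same connectivity. The partner is the borane `B(Oc1ccoc1)Oc1ccoc1`, and the product is `C/C=C(\C)B(Oc1ccoc1)Oc1ccoc1`.

Four atoms take part: C8, C1, B9 and H9. Two bonds form and one breaks. C8-B9 forms, and this joins boron to one alkyne carbon. C1-H9 forms, and this puts the hydrogen on the other alkyne carbon. B9-H9 breaks, so the hydrogen has moved from boron to carbon. The triple bond C8-C1 drops to a double bond.

In the product, C8 bears a methyl group and boron, and C1 bears a methyl group and the former H9. As drawn, the two methyl groups stand on the same side of the double bond, and boron and H9 stand on the other side. Both oxygens stay on boron, and both furan rings come through as drawn in the starting borane. Boron again has three neighbours, having traded H9 for C8.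

How far a bond has come means the share that it has made of its change in Wiberg bond order between the path's two ends; energies are electronic, at B3LYP-D3(BJ)/def2-SVP, in the gas phase, counted from the complex of the two partners. The barrier comes to 27.3 kcal/mol, the reaction energy to -37.5 kcal/mol. At the saddle point C8-B9 measures 1.70 Å (bond order 0.61), C1-H9 measures 1.71 Å (bond order 0.18) and B9-H9 measures 1.26 Å (bond order 0.69). The 92 steps of its class, computed alike, have a median of 28% for how far the three forming and breaking bonds have come at the saddle point, and eight of ten lie between 21% and 34%; here it is 35% on the mean: this step lies at the upper edge of that span, within a point of its end. Up to a reaction energy of -48.9 kcal/mol, their median, these steps make up the more downhill half, with saddle points at a median of 26%; the other half at 29%: 3 points apart, the more downhill half the less far along, but step by step the tie is weak (a correlation of +0.27 between reaction energy and progress; under +0.50): in this class the two halves do not part clearly; this step is of the less downhill half. Beside two other classes computed alike, from the most downhill on, each with its median reaction energy and the median of how far the bonds have come at its saddle points: this step's own class, 92 steps: -48.9 kcal/mol, 28%; 66 steps of the kind a 1,3-dipolar cycloaddition of a nitrile sulfide to a carbonyl group: -23.5 kcal/mol, 32%; 70 steps of the kind a sulfoxide syn elimination: +1.4 kcal/mol, 50%. Eight of ten or more of the steps of this step's class keep within 7 points of its median; allow for as much on a next step of the class. At the more reliable ωB97M-V/def2-TZVP the median reaction energy for the 1,3-dipolar cycloaddition of a nitrile sulfide to a carbonyl group would be about -36 kcal/mol in place of -23.5 kcal/mol. At ωB97M-V/def2-TZVP the median reaction energy for the sulfoxide syn elimination would be about +10 kcal/mol in place of +1.4 kcal/mol.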